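The reaction as drawn is `C[O:4][C:8][CH2:2]C(F)(F)F>>C[O:4]/[CH:8]=[CH:2]\C(F)(F)F`. On the left, C8 has two neighbours only: O4 of the methoxy group, and C2. The adjacent C2 bears the trifluoromethyl group, H2 and one further hydrogen. On the right, the former H2 stands on C8, the methoxy group is still in place, and C2 keeps the trifluoromethyl group and its other hydrogen. The step drawn here, read from left to right, is a 1,2-shift of hydrogen in a singlet carbene. H2-C8 forms, H2-C2 breaks, and C2-C8 rises to a double bond.

How high is the barrier to this shift, and what exactly does that question refer to? Which kind of energy is meant, which level of theory, and which medium? And how much energy separates the two ends of the path? The level is ωB97M-V/def2-TZVP//B3LYP-D3(BJ)/def2-SVP in the gas phase and the energies are given in electronic energy, unless something else is named; a barrier is counted from the minimum at the reactant end of the path. For the saddle point that links the two structures, the calculation arrives at a 24.7 kcal/mol barrier in electronic energy above the minimum at the reactant end of the path at ωB97M-V/def2-TZVP//B3LYP-D3(BJ)/def2-SVP in the gas phase.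

The same saddle point can now be followed through the kinds of energy. The first correction brings a 22.6 kcal/mol barrier in electronic energy with zero-point energy above the minimum at the reactant end of the path at ωB97M-V/def2-TZVP//B3LYP-D3(BJ)/def2-SVP in the gas phase. Next stands a 22.4 kcal/mol barrier in enthalpy above the minimum at the reactant end of the path at ωB97M-V/def2-TZVP//B3LYP-D3(BJ)/def2-SVP in the gas phase. The step to thermal corrections of the full kind leads to a 23.1 kcal/mol barrier in free energy (harmonic, 1 atm) above the minimum at the reactant end of the path at ωB97M-V/def2-TZVP//B3LYP-D3(BJ)/def2-SVP in the gas phase. The treatment of the low modes then enters, and the computed value is a 22.9 kcal/mol barrier in free energy (low modes after Grimme, 1 atm) above the minimum at the reactant end of the path at ωB97M-V/def2-TZVP//B3LYP-D3(BJ)/def2-SVP in the gas phase. The standard state of a dissolved species' free energy is the reference concentration to which that free energy is referred. On that footing the two values are a 23.1 kcal/mol barrier in free energy (harmonic, 1 M) above the minimum at the reactant end of the path at ωB97M-V/def2-TZVP//B3LYP-D3(BJ)/def2-SVP in the gas phase and a 22.9 kcal/mol barrier in free energy (low modes after Grimme, 1 M) above the minimum at the reactant end of the path at ωB97M-V/def2-TZVP//B3LYP-D3(BJ)/def2-SVP in the gas phase.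

What happens when the structures stay as they are and the method is exchanged? On the geometries optimised at B3LYP-D3(BJ)/def2-SVP, the saddle point's and those of the minima on both sides, the barrier in electronic energy above the minimum at the reactant end of the path in the gas phase comes to 23.1 kcal/mol at B3LYP-D3(BJ)/def2-SVP, 26.1 kcal/mol at M06-2X/6-31G(d), 21.1 kcal/mol at PBE0-D3(BJ)/def2-SVP, 23.2 kcal/mol at ωB97X-D/def2-SVP and 24.7 kcal/mol at ωB97M-V/def2-TZVP. Taken singly, in electronic energy in the gas phase, the change from B3LYP-D3(BJ)/def2-SVP to M06-2X/6-31G(d)//B3LYP-D3(BJ)/def2-SVP raises the barrier, counted from the minimum at the reactant end of the path, by 3.0 kcal/mol. Next, in electronic energy in the gas phase, the change from B3LYP-D3(BJ)/def2-SVP to PBE0-D3(BJ)/def2-SVP//B3LYP-D3(BJ)/def2-SVP lowers the barrier, counted from the minimum at the reactant end of the path, by 2.0 kcal/mol. Last, in electronic energy in the gas phase, the change from B3LYP-D3(BJ)/def2-SVP to ωB97X-D/def2-SVP//B3LYP-D3(BJ)/def2-SVP moves the barrier, counted from the minimum at the reactant end of the path, by 0.1 kcal/mol, which counts as about the same.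

The medium comes at the end, with three continuum treatments. First, going from the gas phase to a conductor-like polarizable continuum model of toluene at B3LYP-D3(BJ)/def2-SVP, in electronic energy, moves the barrier, counted from the minimum at the reactant end of the path, by 0.6 kcal/mol, which counts as about the same. Then, going from the gas phase to the SMD (solvation model based on density) continuum model of toluene at B3LYP-D3(BJ)/def2-SVP, in electronic energy, moves the barrier, counted from the minimum at the reactant end of the path, by 0.2 kcal/mol, which counts as about the same. Finally, going from the gas phase to the SMD (solvation model based on density) continuum model of acetonitrile at B3LYP-D3(BJ)/def2-SVP, in electronic energy, moves the barrier, counted from the minimum at the reactant end of the path, by 0.8 kcal/mol, which counts as about the same.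

Where does the step lead? It has a -52.5 kcal/mol reaction energy in electronic energy between the minima at the two ends of the path at B3LYP-D3(BJ)/def2-SVP in the gas phase. It also has a -49.1 kcal/mol reaction energy in electronic energy between the minima at the two ends of the path at ωB97M-V/def2-TZVP//B3LYP-D3(BJ)/def2-SVP in the gas phase.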